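A student asks: for `Fc1ccc([N:9]=[N+:8]=[N-:1])cc1.CN(C)[C:4]#[N:2]>>CN(C)[c:4]1[n:9](-c2ccc(F)cc2)[n:8][n:1][n:2]1`, how high is the barrier, and how far does that number differ from one level of theory to the next?

Start with the bonds that have to be made. N9-C4 forms and N1-N2 forms. Those two new bonds join the ends of the azide chain, N9 and N1, to the two atoms of the cyano group, C4 and N2. No bond is drawn as breaking: N9 stays attached to N8, N8 to N1, and C4 to N2.

Now read the right-hand side of the drawing. N9 is bonded to C4 and to N8, N8 to N1, N1 to N2, and N2 to C4, so a ring of five atoms closes, with four nitrogens and one carbon in it. N9 keeps its fluorophenyl ring and C4 keeps its dimethylamino group. On the left, C4-N2 is drawn as a triple bond, and the chain carries a positive formal charge on N8 and a negative one on N1. On the right, the drawing has no formal charges.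

The step drawn here, read from left to right, is a 1,3-dipolar cycloaddition of an organic azide to a cyano group.

Between the two sides lies a saddle point, where the reacting atoms N9, N8, N1, N2 and C4 form a ring of five atoms. That saddle point and the minima on both sides were optimised at B3LYP-D3(BJ)/def2-SVP, and each other level here is a single point on those geometries. So two questions are open. How high is the saddle point above the starting molecules? And what does each level give for it?

The level is B3LYP-D3(BJ)/def2-SVP in the gas phase, the energies are given in electronic energy and a barrier is counted from the separated molecules, unless something else is named. The calculation finds a barrier of 21.1 kcal/mol at B3LYP-D3(BJ)/def2-SVP in the gas phase, in electronic energy, above the separated molecules. The first single point yields a barrier of 26.4 kcal/mol at M06-2X/6-311+G(d,p)//B3LYP-D3(BJ)/def2-SVP in the gas phase, in electronic energy, above the separated molecules. The second yields a barrier of 20.7 kcal/mol at PBE0-D3(BJ)/def2-SVP//B3LYP-D3(BJ)/def2-SVP in the gas phase, in electronic energy, above the separated molecules.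

What about the far end of the path, the product `CN(C)c1nnnn1-c1ccc(F)cc1` set against the two starting molecules? The optimised structures have a reaction energy of -31.3 kcal/mol at B3LYP-D3(BJ)/def2-SVP in the gas phase, in electronic energy, between the separate, relaxed molecules of the two sides. The first single point comes to a reaction energy of -32.0 kcal/mol at M06-2X/6-311+G(d,p)//B3LYP-D3(BJ)/def2-SVP in the gas phase, in electronic energy, between the separate, relaxed molecules of the two sides. The second comes to a reaction energy of -40.3 kcal/mol at PBE0-D3(BJ)/def2-SVP//B3LYP-D3(BJ)/def2-SVP in the gas phase, in electronic energy, between the separate, relaxed molecules of the two sides.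

Now return to the barriers and take the levels in the same order. With B3LYP-D3(BJ)/def2-SVP as the reference, M06-2X/6-311+G(d,p)//B3LYP-D3(BJ)/def2-SVP gives a barrier, counted from the separated molecules, that is 5.3 kcal/mol higher, in electronic energy in the gas phase. For the remaining level, with B3LYP-D3(BJ)/def2-SVP as the reference, PBE0-D3(BJ)/def2-SVP//B3LYP-D3(BJ)/def2-SVP moves the barrier, counted from the separated molecules, by no more than 0.4 kcal/mol, in electronic energy in the gas phase: the two values count as about the same.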